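Start with the groups, as you can read them off the reactant, `O=[S@:2]1[CH2:6][C:3](c2c(F)c(F)c(F)c(F)c2F)=[CH:4][CH2:8][O:7]1`. S2 carries an exocyclic oxygen and is bonded to the methylene carbon C6 and to the ring oxygen O7. C6 is joined to C3, and C3 bears the pentafluorophenyl group and a double bond to C4. C4 is joined to the methylene carbon C8, and C8 is bonded to O7, which completes a six-membered ring.

What happens to this ring? Here is the whole step: `O=[S@:2]1[CH2:6][C:3](c2c(F)c(F)c(F)c(F)c2F)=[CH:4][CH2:8][O:7]1>>O=[S:2]=[O:7].Fc1c(F)c(F)c([C:3](=[CH2:6])[CH:4]=[CH2:8])c(F)c1F`.

As drawn, from left to right, this step is a retro-hetero-Diels-Alder loss of sulfur dioxide from a sultine to a diene.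

Which bonds have to change? You can see that two bonds break, C6-S2 and C8-O7. In the drawing, C6-C3 and C4-C8 each rise to a double bond, while C3-C4 drops to a single bond. O7-S2 rises to a double bond as well.

Now hold the numbers back for a moment and ask what a reader of the structures might say. The forecaster thought the pentafluorophenyl group on C3 would conjugate with the forming diene, and it reasoned that this would lower the barrier somewhat. The forecaster assumed C6-S2 would be the weaker and longer bond, and it reasoned that C6-S2 would be further along than C8-O7 at the transition state. The forecaster expected C6-S2 to reach a greater length than C8-O7 at that point.

So, to the saddle point. At the transition state the reacting atoms form a ring of six atoms, and the shape is exo. The ring starts out with C6-S2 at 1.90 Å at the reactant end of the path and C8-O7 at 1.44 Å. The optimised saddle point has 2.29 Å for C6-S2 and 1.99 Å for C8-O7 at the transition state. The forecast of 2.45 Å for C6-S2 was 0.16 Å too long. The forecast of 2.00 Å for C8-O7 was 0.01 Å too long, which counts as a hit.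

You need a scale for the next question: charges are IAO charges and bond orders are Wiberg bond orders in the IAO basis, at B3LYP-D3(BJ)/def2-SVP. How far has each breaking bond come? C6-S2 stands at 51% of its change in bond order at the transition state, and C8-O7 stands at 59% of its change in bond order. The bond order of C6-S2 at the transition state, 0.41, and that of C8-O7, 0.38, are about the same. The blind forecast that C6-S2 would be further along than C8-O7 at the transition state has the numbers leaning against it: they put C8-O7 ahead, though not by enough on every measure for a firm call.

Where does this point lie between reactant and products? The saddle point is central, and on average the two breaking bonds stand at 55% of their change in bond order at the transition state. Is there an intermediate stop on the way? Here the path has a single stage.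

How high is the climb? Unless something else is named, an energy here is an electronic energy with zero-point energy at ωB97M-V/def2-TZVP on geometries from B3LYP-D3(BJ)/def2-SVP in the gas phase, and a barrier is counted from the minimum at the reactant end of the path. The calculation gives a 22.4 kcal/mol barrier in electronic energy with zero-point energy above the minimum at the reactant end of the path at ωB97M-V/def2-TZVP//B3LYP-D3(BJ)/def2-SVP in the gas phase. The blind forecast of 23.0 kcal/mol for the barrier in electronic energy with zero-point energy above the minimum at the reactant end of the path at ωB97M-V/def2-TZVP//B3LYP-D3(BJ)/def2-SVP in the gas phase was 0.6 kcal/mol too high, which counts as a hit.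

And where does the step end? It ends with a 1.2 kcal/mol reaction energy in electronic energy with zero-point energy between the minima at the two ends of the path at ωB97M-V/def2-TZVP//B3LYP-D3(BJ)/def2-SVP in the gas phase.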